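Take nothing on trust, and begin with the drawing: `COC(=O)c1ccc([C:2]2=[C:1](C#N)[C@@H:7]3O[C@H:3]2[CH:5]=[CH:8]3)cc1>>COC(=O)c1ccc(-[c:2]2[c:1](C#N)[cH:7]o[cH:3]2)cc1.[CH:8]#[CH:5]`. The cyano group sits on C1, and the aryl ring with its ester group sits on C2. These two carbons share a double bond. C1 is joined to C7 and C2 is joined to C3, and an oxygen bridges C3 and C7. C5 and C8 share the other double bond of the cage. The bonds that must break are C7-C8 and C3-C5, so the fragment of C5 and C8 leaves as the alkyne, and the ring of C1, C2, C3, C7 and the oxygen remains as the furan. As drawn, from left to right, this step is a retro-Diels-Alder loss of an alkyne from a 7-oxanorbornadiene to a furan.

Which of the two bonds gives way, and at what price? The forecaster reasoned that the cyano group would withdraw electron density from C1 and from its neighbour C7. It reasoned that C7-C8 should weaken first and run ahead of C3-C5. The forecaster expected the loss of the alkyne to cost energy or to come out near even, so the transition state should lie late. The forecaster argued that a pericyclic process would stay concerted, and it pictured one transition state with one continuous descent. The forecaster judged that the cyano and aryl groups should lower the barrier a little through conjugation in the emerging furan.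

For the numbers, energies are given in electronic energy at B3LYP-D3(BJ)/def2-SVP in the gas phase, unless something else is named, and a barrier is counted from the minimum at the reactant end of the path. Throughout, bond orders are Wiberg bond orders in the IAO basis.

How long are C7-C8 and C3-C5 low on the climb? 3% into the stretch of the path in which the bonds change, the electronic energy at B3LYP-D3(BJ)/def2-SVP in the gas phase stands at 7.0 kcal/mol above the minimum at the reactant end of the path; C7-C8 is 1.65 Å long (bond order 0.91), C3-C5 is 1.68 Å long (0.90).

Where does the transition state lie? The transition state lies at 53% of the stretch of the path in which the bonds change.

What stands at C7-C8 and C3-C5 at the top? 53% into the stretch of the path in which the bonds change, the electronic energy at B3LYP-D3(BJ)/def2-SVP in the gas phase stands at 39.9 kcal/mol above the minimum at the reactant end of the path; C7-C8 is 2.14 Å long (bond order 0.39), C3-C5 is 2.18 Å long (0.37). The point at 53% of that stretch is not the path's end: its energy stands 26.4 kcal/mol above the minimum at the product end of the path. The calculation finds a 13.5 kcal/mol reaction energy in electronic energy between the minima at the two ends of the path at B3LYP-D3(BJ)/def2-SVP in the gas phase.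

How high is the climb, then? The climb comes out as a barrier of 43.5 kcal/mol in electronic energy above the minimum at the reactant end of the path at ωB97M-V/def2-TZVP//B3LYP-D3(BJ)/def2-SVP in the gas phase. Beside it stands a barrier of 39.9 kcal/mol in electronic energy above the minimum at the reactant end of the path at B3LYP-D3(BJ)/def2-SVP in the gas phase. The blind forecast of 33.0 kcal/mol for the barrier in electronic energy above the minimum at the reactant end of the path at B3LYP-D3(BJ)/def2-SVP in the gas phase was 6.9 kcal/mol too low.

Does C7-C8 really part sooner than C3-C5? The blind forecast that C7-C8 would change before C3-C5 along the path does not hold: along the path C3-C5 and C7-C8 change together. And the midpoints of the two bonds? C7-C8 reaches half of its change at 46% of the stretch of the path in which the bonds change, and C3-C5 reaches half of its change at 45% of that stretch.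

How far have C7-C8 and C3-C5 come at the saddle point? The blind forecast that the transition state would be late holds: the two breaking bonds have made 61% of their change in bond order at the transition state, on average: by that measure (under 40% early, over 60% late) it is late; where it lies on the way, in per cent of the stretch, is another measure.

Does the path pause anywhere on its way? The blind forecast that the path would run in one stage holds: the path runs in one stage.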